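In the reactant `[H]/N=C\[CH:3](O)/[C-:7]=[O+:8]\[H]`, C3 bears a hydroxyl group, the hydrogen H3 and an imine carbon, and it is joined to C7. As drawn, C7 carries a formal negative charge and is doubly bonded to O8, which carries a formal positive charge and a hydrogen of its own. C7 has no hydrogen; its neighbour C3 has one. In the product `[H]/N=C\[C:3](O)=[CH:7]/[OH:8]`, the former H3 stands on C7, and O8 is an ordinary hydroxyl oxygen.

The changes can be read from these two drawings. C3-H3 breaks and C7-H3 forms, a shift of a hydrogen between adjacent carbons. C3-C7 rises to a double bond, and C7-O8 drops to a single bond, so both formal charges disappear. At the saddle point the reacting atoms C3, H3 and C7 form a ring of three atoms.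

The saddle point and the minima on both sides of it were optimised at B3LYP-D3(BJ)/def2-SVP in the gas phase. The other two levels considered are single points on those geometries. Two questions are then open for this case. How high is the barrier to the hydrogen shift? And how does that number depend on the level at which the energy is evaluated?

A convention is needed at this point: what follows is electronic energy at B3LYP-D3(BJ)/def2-SVP in the gas phase wherever nothing else is named, with each barrier counted from the minimum at the reactant end of the path.

The shifts come before the absolute values, taking the two other levels in turn. For the step to the M06-2X level, the calculation finds that, in electronic energy in the gas phase, the change from B3LYP-D3(BJ)/def2-SVP to M06-2X/def2-TZVP//B3LYP-D3(BJ)/def2-SVP moves the barrier, counted from the minimum at the reactant end of the path, by 0.7 kcal/mol, which counts as about the same. For the step to the ωB97M-V level, in electronic energy in the gas phase, the change from B3LYP-D3(BJ)/def2-SVP to ωB97M-V/def2-TZVP//B3LYP-D3(BJ)/def2-SVP raises the barrier, counted from the minimum at the reactant end of the path, by 1.4 kcal/mol. These statements concern this one saddle point and these levels only; nothing is shown about which value is to be trusted.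

With the shifts stated, the barriers themselves can be set out in the same order of levels: the barrier in electronic energy above the minimum at the reactant end of the path in the gas phase, always with the saddle point and the minima on both sides as optimised at B3LYP-D3(BJ)/def2-SVP, comes to 18.4 kcal/mol at B3LYP-D3(BJ)/def2-SVP, 19.1 kcal/mol at M06-2X/def2-TZVP and 19.8 kcal/mol at ωB97M-V/def2-TZVP.

What remains is the energy change between the two ends of the path. The geometry's own level yields a -50.7 kcal/mol reaction energy in electronic energy between the minima at the two ends of the path at B3LYP-D3(BJ)/def2-SVP in the gas phase. The second level in the sequence has a -47.9 kcal/mol reaction energy in electronic energy between the minima at the two ends of the path at M06-2X/def2-TZVP//B3LYP-D3(BJ)/def2-SVP in the gas phase. For the third, the computed value is a -44.9 kcal/mol reaction energy in electronic energy between the minima at the two ends of the path at ωB97M-V/def2-TZVP//B3LYP-D3(BJ)/def2-SVP in the gas phase.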